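The ethoxy member: `Br[C:2]([CH:3]=[CH2:9])=[CH2:8].CCOC[CH:5]=[O:4]>>CCOC[C@@H:5]1[CH2:9][CH:3]=[C:2](Br)[CH2:8][O:4]1`. The fluoro member: `Br[C:2]([CH:3]=[CH2:9])=[CH2:8].FC[CH:5]=[O:4]>>FC[C@H:5]1[CH2:9][CH:3]=[C:2](Br)[CH2:8][O:4]1`.

The two reactions shown share their class: either one, taken from left to right as drawn, is a hetero-Diels-Alder reaction of a diene with a heterodienophile.

The ethoxy member and the fluoro member share one diene on the left-hand side, a chain of four carbons running C8, C2, C3, C9, with double bonds C2-C8 and C9-C3 and a bromine atom on C2. Beside it stands an aldehyde in each member, its carbonyl carbon C5 doubly bonded to oxygen O4 and carrying a methylene carbon. The right-hand side of each reaction is one molecule, a six-membered ring that runs O4, C8, C2, C3, C9, C5 and closes back on O4. Two bonds stand there that the left-hand side lacks: the new bond C9-C5 and the new bond C8-O4. C2-C8 drops to a single bond, C9-C3 drops to a single bond, C5-O4 drops to a single bond, and C3-C2 rises to a double bond. The one changed group is the substituent on the methylene carbon attached to C5: an ethoxy group, bound through its oxygen, in the ethoxy member, and a fluorine atom in the fluoro member. On the left-hand side that methylene carbon is bonded to carbonyl carbon C5; on the right-hand side it is bonded to ring atom C5, outside the ring. On both sides this methylene carbon stands between the changed group and C5.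

Lower means further towards the negative; at 1.0 kcal/mol or less apart, two reaction energies are too close to call; both reaction energies are defined alike: the difference between the separate, relaxed molecules of the two sides, with the left-hand side subtracted; what is compared throughout is the electronic reaction energy in the gas phase; reactants and products keep the structures optimised at B3LYP-D3(BJ)/def2-SVP, at whichever level their energy is computed.

At B3LYP-D3(BJ)/def2-SVP the ethoxy member shows a reaction energy of -30.0 kcal/mol, the fluoro member one of -31.2 kcal/mol: a difference of 1.2 kcal/mol, and the fluoro member lies lower.

Taken at ωB97M-V/def2-TZVP, the reaction energy is -29.3 kcal/mol in the ethoxy member's case and -30.9 kcal/mol in the fluoro member's: the fluoro member is lower in reaction energy by 1.6 kcal/mol.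

On paper, the fluoro member's reaction forwards and the ethoxy member's backwards add up to an exchange, whose energy is the fluoro member's reaction energy less the ethoxy member's.

Between B3LYP-D3(BJ)/def2-SVP and ωB97M-V/def2-TZVP the shifts in reaction energy are +0.7 kcal/mol for the ethoxy member, +0.3 kcal/mol for the fluoro member; that takes the difference from -1.2 kcal/mol to -1.6 kcal/mol: a change of 0.4 kcal/mol.

In this class, where 1,499 pairs of 1,358 reactions are counted, by size, reaction energies shift by 1.3 kcal/mol in the median and differences change by 0.5 kcal/mol; eight in ten differences change by no more than 1.3 kcal/mol; of 1,075 pairs with a lower member at B3LYP-D3(BJ)/def2-SVP, that member is still the lower at ωB97M-V/def2-TZVP in 960, the other one in 2, and the call is too close in 113; this pair is one of the pairs counted for the class.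

Looking ahead to the next pair of this class, the difference at B3LYP-D3(BJ)/def2-SVP serves as the estimate at ωB97M-V/def2-TZVP, to within 1.3 kcal/mol eight times out of ten; of the 1,075 ranked pairs the ranking survives in 960; one reaction energy alone shifts by 1.3 kcal/mol in the median, at least double the 0.5 kcal/mol of a difference; what is measured is the change of level, not the error of either level.

The rule, applied to this pair, misses by 0.4 kcal/mol, within the 1.3 kcal/mol allowed; the ranking is the same both times: the fluoro member lies lower at B3LYP-D3(BJ)/def2-SVP and at ωB97M-V/def2-TZVP.

How often such an estimate holds was counted on some computed cases of the class; for further cases it may hold less often.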